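`c1ccc(O[C:4]([CH:10]=[C:3]=[O:5])=[O:6])cc1.[CH2:2]=[O:8]>>c1ccc(O[C:4]2=[CH:10][C:3](=[O:5])[O:8][CH2:2][O:6]2)cc1`

`c1ccc(O[C:4]([CH:10]=[C:3]=[O:5])=[O:6])cc1.FC(F)(F)[CH:2]=[O:8]>>FC(F)(F)[C@@H:2]1[O:6][C:4](Oc2ccccc2)=[CH:10][C:3](=[O:5])[O:8]1`

One class holds both reactions shown: taken from left to right as drawn, either one is a [4+2] cycloaddition of an alpha-oxoketene with a carbonyl compound to a 1,3-dioxin-4-one.

Both reactions use the same alpha-oxoketene on the left-hand side: a phenyl ester whose carbonyl carbon C4 carries C10, and C10 is joined by a double bond to C3, which ends in the ketene oxygen O5. The second molecule on the left-hand side is a carbonyl compound with the double bond C2-O8: formaldehyde in the hydrogen member, trifluoroacetaldehyde in the trifluoromethyl member. The right-hand side of each reaction is one molecule. That molecule holds a six-membered ring. Read round the ring, its atoms are C4, C10, C3, O8, C2 and O6. Two new bonds appear in the drawing: O6-C2 forms, joining the ester's carbonyl oxygen to the carbon of the partner, and C3-O8 forms, joining the ketene carbon to the partner's oxygen. No link between two atoms is lost. O6-C4 drops to a single bond, C10-C3 drops to a single bond and C2-O8 drops to a single bond, while C4-C10 rises to a double bond. The one group that differs sits on C2, an atom whose bonds change: a hydrogen in the hydrogen member, a trifluoromethyl group in the trifluoromethyl member. On the left-hand side the group stands directly on the carbonyl carbon of the partner; on the right-hand side it stands directly on the ring carbon between O6 and O8.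

A difference of 1.0 kcal/mol or less is too close to call; above that, the lower reaction energy is the more negative or less positive one; structures are not part of the comparison: reactants and products are the gas-phase ones in both media; right-hand side less left-hand side, taken between the separate, relaxed molecules of the two sides: that is either member's reaction energy; the reaction energies compared are electronic ones, from the single level B3LYP-D3(BJ)/def2-SVP.

The reaction energies in the gas phase are -25.2 kcal/mol (the hydrogen member) and -24.5 kcal/mol (the trifluoromethyl member): too close to call, the difference being 0.7 kcal/mol.

In a conductor-like polarizable continuum model of acetonitrile the hydrogen member shows a reaction energy of -25.8 kcal/mol, the trifluoromethyl member one of -23.6 kcal/mol: the hydrogen member is lower in reaction energy by 2.2 kcal/mol.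

The difference, the trifluoromethyl member's reaction energy less the hydrogen member's, is itself a reaction energy: that of a formal exchange, the trifluoromethyl member's reaction run forwards and the hydrogen member's run backwards.

Between the gas phase and the conductor-like model of acetonitrile the shifts in reaction energy are -0.6 kcal/mol for the hydrogen member, +0.9 kcal/mol for the trifluoromethyl member; the difference reads +0.7 kcal/mol in the gas phase and +2.2 kcal/mol in the conductor-like model of acetonitrile and so changes by 1.5 kcal/mol.

In this class, where 824 pairs of 468 reactions are counted, 0.5 kcal/mol is the median size of a difference's change, 1.7 kcal/mol that of a reaction energy's shift; in eight pairs out of ten the change is 1.1 kcal/mol or less; of 551 pairs with a lower member in the gas phase, that member is still the lower in the conductor-like model of acetonitrile in 502, the other one in 1, and the call is too close in 48; this pair was itself counted.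

If the pair is a new one of this class, carry the difference in the gas phase over unchanged; eight times out of ten the difference in the conductor-like model of acetonitrile lies within 1.1 kcal/mol of that; in 502 of the 551 ranked pairs the lower member stays the same; for a single reaction energy the median shift is 1.7 kcal/mol, two times the difference's 0.5 kcal/mol or more; the 1.1 kcal/mol reflects how the differences scatter, not how accurate the continuum model is.

Held against that rule, this pair's difference changes by 1.5 kcal/mol, outside the rule's 1.1 kcal/mol; and a ranking is possible in the conductor-like model of acetonitrile (the hydrogen member lower) but not in the gas phase.

How often such an estimate holds was counted on some computed cases of the class; for further cases it may hold less often.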